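Put yourself in the forecaster's seat. It could see the two structures, the bonds that change, the level of theory and the medium, and it knew what was being asked. It could see no number of the calculation, and neither can you at this stage.

The step drawn here, read from left to right, is a transfer of two hydrogens from an amine borane to a carbonyl group.

Partner A is `[BH3-:7][NH3+:4]`, which bears N4, H4, H7 and B7, and partner B is `[O:6]=[CH:9]Cc1ccoc1`, which bears O6 and C9.

What can you read off the drawing? In partner A, B7 is bonded to N4, with H7 on B7 and H4 on N4. Partner B carries a five-membered ring holding one oxygen. A methylene group joins that ring to C9, and C9 bears O6 by a double bond. Where do the two hydrogens go? Two bonds form, H7-C9 and H4-O6, and two break, H4-N4 and B7-H7. C9-O6 drops to a single bond.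

Now follow the forecaster's reasoning. The forecaster pictured one cyclic transfer, in which H7 would pass to C9 as a hydride and H4 would pass to O6 as a proton. It reasoned that partial protonation of O6 would make C9 more electrophilic, and that partial hydride delivery to C9 would make O6 more basic. The forecaster reasoned that the methylene group would insulate the carbonyl from the ring. It judged this aldehyde to be among the better substrates. From that it guessed a figure for the barrier.

What of the geometry? The forecaster reasoned that the hydride transfer would lead and that the proton transfer would trail. It guessed a length for H7-C9 on that picture. It expected H4-N4 to be only moderately stretched, since the proton should move late. The forecaster concluded that this mixture of a leading hydride and a trailing proton would put the transition state in a central position.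

Now to the calculation, and to the energy first. Unless something else is named, an energy here is an electronic energy with zero-point energy at ωB97M-V/def2-TZVP on geometries from B3LYP-D3(BJ)/def2-SVP in the gas phase, and a barrier is counted from the separated molecules. For the whole step the calculation has a reaction energy in electronic energy with zero-point energy between the separate, relaxed molecules of the two sides at ωB97M-V/def2-TZVP//B3LYP-D3(BJ)/def2-SVP in the gas phase that comes to -23.4 kcal/mol. And how high is the climb on the way there? The answer is a barrier in electronic energy with zero-point energy above the separated molecules at ωB97M-V/def2-TZVP//B3LYP-D3(BJ)/def2-SVP in the gas phase that comes to 2.5 kcal/mol. The blind forecast of 24.0 kcal/mol for the barrier in electronic energy with zero-point energy above the separated molecules at ωB97M-V/def2-TZVP//B3LYP-D3(BJ)/def2-SVP in the gas phase came out 21.5 kcal/mol too high.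

What do the two molecules pay for their shapes at the top of that climb? Partner A needs 20.3 kcal/mol of electronic energy to distort partner A into its transition-state shape at B3LYP-D3(BJ)/def2-SVP in the gas phase. Partner B needs 16.0 kcal/mol of electronic energy to distort partner B into its transition-state shape at B3LYP-D3(BJ)/def2-SVP in the gas phase. Against these costs stands an electronic interaction energy of -40.0 kcal/mol between the two distorted partners at the transition state at B3LYP-D3(BJ)/def2-SVP in the gas phase. And what about the frontier orbitals of the two partners? The gap from the HOMO of partner A to the LUMO of partner B at B3LYP-D3(BJ)/def2-SVP, 6.5 eV, and the gap from the HOMO of partner B to the LUMO of partner A at B3LYP-D3(BJ)/def2-SVP, 6.5 eV, are about the same.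

Now take the bonds one at a time, and start with the hydrogen that has to reach carbon. The path closes with H7-C9 at 1.11 Å at the product end of the path. The optimised transition state has H7-C9 at 1.38 Å at the transition state. The forecast of 1.45 Å for H7-C9 came out 0.07 Å too long, which counts as a hit.

Go over to the nitrogen end. The path opens with H4-N4 at 1.03 Å at the reactant end of the path. Then comes H4-N4 at 1.15 Å at the transition state. The forecast of 1.20 Å for H4-N4 came out 0.05 Å too long, which counts as a hit.

The remaining pair of bonds to hydrogen appears in the same structure, with H4-O6 at 1.37 Å and B7-H7 at 1.37 Å.

Lengths give you only part of the view, so look at the electrons as well. By bond order is meant the Wiberg bond order in the IAO basis, by charge the IAO charge, at B3LYP-D3(BJ)/def2-SVP. Which way has charge gone between the two molecules? Partner A has given up 0.27 e of charge at the transition state, and partner B has taken up 0.27 e of charge at the transition state. Take boron as one atom to watch. It starts from a charge of -0.35 e on B7 at the reactant end of the path, and the transition state carries a charge of -0.16 e on B7 at the transition state. The carbon-oxygen and boron-nitrogen bonds take part too, with a bond order of 1.38 for C9-O6 and a bond order of 0.92 for B7-N4.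

How far has each transfer come? On the carbon side, H7-C9 stands at 46% of its change in bond order, and on the boron side, B7-H7 stands at 48% of its change in bond order. For the other hydrogen, H4-O6 stands at 31% of its change in bond order, and H4-N4 stands at 30% of its change in bond order. Over all four, the four forming and breaking bonds have made 39% of their change in bond order on average. Beside that figure stands a synchronicity of 0.86 at the transition state. As to where the transition state lies on the path, the blind forecast that the transition state would be central does not hold: the transition state is early.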